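Here is the drawing I start from: `CCOC(=O)[C:5]#[N+:4][O-:6].CCN(C)[C:3]#[N:7]>>CCOC(=O)[c:5]1[n:4][o:6][c:3](N(C)CC)[n:7]1`. On the left, C5 carries the ethyl ester group and is triple-bonded to N4, and N4 is bonded to O6. N4 has the formal positive charge and O6 the formal negative one. In the other partner, C3 carries a nitrogen with one ethyl and one methyl group, and C3 is triple-bonded to N7. Two new bonds are needed, C5-N7 and O6-C3, and the ester group and the amine nitrogen stay on their carbons throughout. The product has a ring of five atoms.

The step drawn here, read from left to right, is a 1,3-dipolar cycloaddition of a nitrile oxide to a cyano group.

Before I plan anything around a barrier, I want to know what that word covers here. How high is it? From which starting point is it counted, and with which method? Unless something else is named, barriers are counted from the separated molecules and given in electronic energy, in the gas phase, at ωB97M-V/def2-TZVP//B3LYP-D3(BJ)/def2-SVP. On that convention, the step has a barrier that comes to 12.4 kcal/mol in electronic energy above the separated molecules at ωB97M-V/def2-TZVP//B3LYP-D3(BJ)/def2-SVP in the gas phase.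

When I weigh out two reagents, I think of them as separate molecules. Is there a second place to count from? Once the two partners have met, the saddle point has a barrier that comes to 18.9 kcal/mol in electronic energy above the complex of the two partners at ωB97M-V/def2-TZVP//B3LYP-D3(BJ)/def2-SVP in the gas phase.

The geometry method gives its own view of the distance between these two starting points. Counted from the complex of the two partners the barrier in electronic energy at B3LYP-D3(BJ)/def2-SVP in the gas phase is 8.5 kcal/mol higher than counted from the separated molecules. The depth of the complex is no sharp number here: in a double-zeta basis close partners borrow each other's basis functions, and that lowers both the complex and the transition state by a few kcal/mol against the separated molecules.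

The next question is what the method does when the structures stay untouched. Here are all the methods side by side: keeping the structures of the saddle point and of the minima on both sides as B3LYP-D3(BJ)/def2-SVP gave them, the barrier in electronic energy above the separated molecules in the gas phase is 8.1 kcal/mol at B3LYP-D3(BJ)/def2-SVP, 12.2 kcal/mol at B3LYP/6-31G(d), 7.4 kcal/mol at B3LYP-D3(BJ)/6-31G(d), 11.1 kcal/mol at PBE0-D3(BJ)/def2-TZVP and 12.4 kcal/mol at ωB97M-V/def2-TZVP.

Now I take each one against the method that made the geometries. The first alternative is this: going from B3LYP-D3(BJ)/def2-SVP to B3LYP/6-31G(d)//B3LYP-D3(BJ)/def2-SVP, in electronic energy in the gas phase, raises the barrier, counted from the separated molecules, by 4.1 kcal/mol. The second alternative goes like this: going from B3LYP-D3(BJ)/def2-SVP to B3LYP-D3(BJ)/6-31G(d)//B3LYP-D3(BJ)/def2-SVP, in electronic energy in the gas phase, moves the barrier, counted from the separated molecules, by 0.7 kcal/mol: the two values count as about the same. The third one completes the set: going from B3LYP-D3(BJ)/def2-SVP to PBE0-D3(BJ)/def2-TZVP//B3LYP-D3(BJ)/def2-SVP, in electronic energy in the gas phase, raises the barrier, counted from the separated molecules, by 3.0 kcal/mol.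

What remains is the effect of a continuum solvent around the molecules, and the calculation tries two solvents with two models each. For the polar one, at B3LYP-D3(BJ)/def2-SVP, in electronic energy, a conductor-like polarizable continuum model of acetonitrile in place of the gas phase raises the barrier, counted from the separated molecules, by 3.1 kcal/mol, and at B3LYP-D3(BJ)/def2-SVP, in electronic energy, the SMD (solvation model based on density) continuum model of acetonitrile in place of the gas phase raises the barrier, counted from the separated molecules, by 3.5 kcal/mol. For the other, at B3LYP-D3(BJ)/def2-SVP, in electronic energy, a conductor-like polarizable continuum model of toluene in place of the gas phase raises the barrier, counted from the separated molecules, by 1.7 kcal/mol, and at B3LYP-D3(BJ)/def2-SVP, in electronic energy, the SMD (solvation model based on density) continuum model of toluene in place of the gas phase raises the barrier, counted from the separated molecules, by 2.5 kcal/mol.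

Where does the step lead once the ring is closed? The step has a reaction energy of -54.8 kcal/mol in electronic energy between the minima at the two ends of the path at B3LYP-D3(BJ)/def2-SVP in the gas phase. It also has a reaction energy of -62.2 kcal/mol in electronic energy between the minima at the two ends of the path at ωB97M-V/def2-TZVP//B3LYP-D3(BJ)/def2-SVP in the gas phase.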